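How close can somebody get to this step with nothing but the drawn structures in hand?

Let us start with what the forecaster had in front of it, and with what it lacked. It had the two molecules, the bonds that change, the level, the medium and the question asked. It had no number from the calculation: no energy, no distance, no bond order. Here is the reaction as drawn: `C[N-:6][N+:9]#[C:3]c1ccccc1.Br[C:5]#[CH:8]>>C[n:6]1[n:9][c:3](-c2ccccc2)[c:5](Br)[cH:8]1`. As drawn, from left to right, this step is a 1,3-dipolar cycloaddition of a nitrile imine to an alkyne. Partner A is `C[N-:6][N+:9]#[C:3]c1ccccc1`, which bears C3, N6 and N9, and partner B is `[CH:8]#[C:5]Br`, which bears C5 and C8.

Read the labels along partner A: the methyl group is on N6, N6 is joined to N9, N9 is joined to C3, and C3 carries the phenyl group. Partner B is a two-carbon chain with a triple bond, where C5 carries the bromine and C8 the hydrogen. On the right of the arrow, C3 is bonded to C5 and N6 is bonded to C8. The product has a five-membered ring with the phenyl group, the bromine and the methyl group on it. Four things were left to estimate: the height of the climb, the two forming distances and the position of the transition state.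

Let me take the reasoning in turn. The forecaster reasoned that partner A should be a reactive dipole with a small orbital gap toward partner B. It thought that the phenyl group on C3 should temper that reactivity somewhat, and it thought that the bromine on C5 should help by lowering the acceptor orbital of partner B. It inferred one figure for the barrier from these effects.

The forecaster assumed that the two forming bonds would differ in length at the transition state. It reasoned that C3 should be the nucleophilic end of the dipole and that C5 should be the electrophilic alkyne carbon, so C3-C5 should be the shorter distance. It argued that N6 should be less polarizable and that its methyl group should add resistance, so N6-C8 should stay the longer one.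

The forecaster expected a strongly exothermic step with two new sigma bonds. It reasoned that such a step with long forming bonds should have a transition state that resembles the reactants, and it concluded that the position would be early.

Now we can turn to the calculation. The level is ωB97M-V/def2-TZVP//B3LYP-D3(BJ)/def2-SVP in the gas phase, the energies are given in enthalpy and a barrier is counted from the complex of the two partners, unless something else is named. The path runs in one stage.

Let us try the medium on the climb. Going from the gas phase to the SMD (solvation model based on density) continuum model of acetonitrile at B3LYP-D3(BJ)/def2-SVP, in electronic energy, moves the barrier, counted from the complex of the two partners, by 0.7 kcal/mol: the two values count as about the same. A second test uses the other solvent. Going from the gas phase to the SMD (solvation model based on density) continuum model of toluene at B3LYP-D3(BJ)/def2-SVP, in electronic energy, moves the barrier, counted from the complex of the two partners, by 0.3 kcal/mol: the two values count as about the same.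

Now let us set the methods side by side. One set of structures, the saddle point and the minima on both sides as optimised at B3LYP-D3(BJ)/def2-SVP, gives a barrier in enthalpy above the complex of the two partners in the gas phase of 9.5 kcal/mol at B3LYP-D3(BJ)/def2-SVP, 8.9 kcal/mol at PBE0-D3(BJ)/def2-SVP, 9.3 kcal/mol at PBE0-D3(BJ)/def2-TZVP, 12.8 kcal/mol at ωB97X-D/def2-TZVP and 10.9 kcal/mol at ωB97M-V/def2-TZVP. The blind forecast of 11.0 kcal/mol for the barrier in enthalpy above the complex of the two partners at ωB97M-V/def2-TZVP//B3LYP-D3(BJ)/def2-SVP in the gas phase proved 0.1 kcal/mol too high, which counts as a hit.

Next, look at the step as a whole. The calculation puts it at a -110.4 kcal/mol reaction energy at ωB97M-V/def2-TZVP//B3LYP-D3(BJ)/def2-SVP in the gas phase, in enthalpy, between the minima at the two ends of the path. Turning to the orbitals of the two partners, the gap from the HOMO of partner A to the LUMO of partner B at B3LYP-D3(BJ)/def2-SVP, 5.8 eV, and the gap from the HOMO of partner B to the LUMO of partner A at B3LYP-D3(BJ)/def2-SVP, 6.0 eV, are about the same.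

Now to the geometry of the transition state, one forming bond at a time. The optimised saddle point has a C3-C5 distance of 2.40 Å at the transition state. The forecast of 2.20 Å for C3-C5 proved 0.20 Å too short. The second forming bond appears with an N6-C8 distance of 2.40 Å. The forecast of 2.55 Å for N6-C8 proved 0.15 Å too long, which counts as a hit. For comparison, the path ends with a C3-C5 distance of 1.43 Å at the product end of the path and an N6-C8 distance of 1.36 Å.

Distances are one measure, and bond orders are another. By bond order is meant the Wiberg bond order in the IAO basis, by charge the IAO charge, at B3LYP-D3(BJ)/def2-SVP. The transition state has C3-C5 with a bond order of 0.19 at the transition state and N6-C8 with a bond order of 0.19. Two further bonds of the structure stand at C3-N9 with a bond order of 2.10 and C5-C8 with a bond order of 2.63. The calculation also assigns the structure a synchronicity of 1.00 at the transition state. C3-C5 and N6-C8 are about equally far along at the transition state. On average the two forming bonds stand at 15% of their change in bond order at the transition state. As for the position of the transition state, the blind forecast that the transition state would be early holds: the transition state is early.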